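`[H]/[N:5]=[CH:7]/[O:9][CH2:6][C:2](N)=[O:3]`

Three bonds carry this step: C2-N5 forms, O3-C6 forms, and C6-O9 breaks. The starting material is `[H]/[N:5]=[CH:7]/[O:9][CH2:6][C:2](N)=[O:3]`, an open chain in which the methylene carbon C6 links the ether oxygen O9 to the amide carbon C2. The product is `N[C@@:2]1([NH:5][CH:7]=[O:9])[O:3][CH2:6]1`. There C2, O3 and C6 make up a three-membered ring, and N5 hangs on C2 as the nitrogen of a formamide group.

Follow the atoms round. N5 is the imine nitrogen at the end of the chain, and it attaches to the carbonyl carbon C2. The carbonyl oxygen O3 attaches to C6, which lets go of O9. In the drawn structures C2-O3 drops to a single bond, O9-C7 rises to a double bond, and C7-N5 drops to a single bond. At the saddle point the reacting atoms form a ring of six atoms. The saddle point and the minima on both sides of it were optimised at B3LYP-D3(BJ)/def2-SVP; each further level is a single point on those geometries.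

How high is the climb from the chain to that saddle point? What does the product cost against the starting material? And how does the barrier move when the same structures are evaluated at another level?

A word on conventions comes ahead of the answers: energies are given in electronic energy at B3LYP-D3(BJ)/def2-SVP in the gas phase, unless something else is named, and a barrier is counted from the minimum at the reactant end of the path. For the climb, the calculation gives this: on the geometries optimised at B3LYP-D3(BJ)/def2-SVP, the saddle point's and those of the minima on both sides, the barrier in electronic energy above the minimum at the reactant end of the path in the gas phase comes to 63.8 kcal/mol at M06-2X/def2-TZVP, 59.9 kcal/mol at ωB97M-V/def2-TZVP and 59.8 kcal/mol at B3LYP-D3(BJ)/def2-SVP.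

Now the energy of the reaction itself. At the geometry's own level the calculation gives a reaction energy of 22.6 kcal/mol in electronic energy between the minima at the two ends of the path at B3LYP-D3(BJ)/def2-SVP in the gas phase. Next comes a reaction energy of 20.6 kcal/mol in electronic energy between the minima at the two ends of the path at M06-2X/def2-TZVP//B3LYP-D3(BJ)/def2-SVP in the gas phase. The third value from the calculation is a reaction energy of 21.4 kcal/mol in electronic energy between the minima at the two ends of the path at ωB97M-V/def2-TZVP//B3LYP-D3(BJ)/def2-SVP in the gas phase.

That leaves the shifts in the barrier against the level of the geometry, taken one functional at a time. According to the calculation, going from B3LYP-D3(BJ)/def2-SVP to M06-2X/def2-TZVP//B3LYP-D3(BJ)/def2-SVP, in electronic energy in the gas phase, raises the barrier, counted from the minimum at the reactant end of the path, by 4.1 kcal/mol. According to the same calculation, going from B3LYP-D3(BJ)/def2-SVP to ωB97M-V/def2-TZVP//B3LYP-D3(BJ)/def2-SVP, in electronic energy in the gas phase, moves the barrier, counted from the minimum at the reactant end of the path, by 0.1 kcal/mol, which counts as about the same.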